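Take the step as drawn, `COC(=O)c1ccc([C-:9]([CH:5]=[CH2:4])[N+:8]#[C:2]C)cc1>>COC(=O)c1ccc([C:9]2=[CH:5][CH2:4][C:2](C)=[N:8]2)cc1`, and look at the groups around its reacting atoms. As drawn, from left to right, this step is a 1,5-electrocyclisation of a C-vinyl nitrile ylide.

What does C9 carry in the reactant? You find three partners on it: a benzene ring, the vinyl carbon C5 and the nitrogen N8. That benzene ring bears an ester group, a methyl ester, in the position para to C9. Next to C9, the vinyl group has one hydrogen on C5 and ends in C4, a methylene end. And on the other side of C9? There you meet N8, triple-bonded to C2, and C2 bears a methyl group. Read along the atoms and you have an open chain: C4, C5, C9, N8, C2. Where are the formal charges? C9 has the negative one and N8 the positive one.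

Now turn to the other side, `COC(=O)c1ccc([C:9]2=[CH:5][CH2:4][C:2](C)=[N:8]2)cc1`. What is this molecule? You are looking at a five-membered ring with one nitrogen atom in it, and the drawing shows no formal charge anywhere on that ring. Which bond is new? C2-C4 forms, and it joins the two ends of the open chain, which closes the ring. Which bonds are gone? As drawn, you can point to none: no bond breaks here. What you do see are changes of drawn bond order along the chain. C5-C4 drops to a single bond. C9-C5 rises to a double bond. C2-N8, triple in the reactant, is a double bond in the product.

Only the level of the energy changes: the geometries are those of B3LYP-D3(BJ)/def2-SVP; by reaction energy is meant the difference between the reactant and the product, each at its lowest located minimum; all energies are electronic energies in the gas phase. For this step the calculation gives a reaction energy of -47.7 kcal/mol at M06-2X/def2-TZVP and of -51.9 kcal/mol at ωB97M-V/def2-TZVP, a shift of -4.2 kcal/mol. In this class, with 99 steps counted, the shift has its median at -3.9 kcal/mol; -4.2 kcal/mol to -3.2 kcal/mol holds eight of ten; among those counted, this step lies at the lower end of that span. As to a further step of the class, its reaction energy at M06-2X/def2-TZVP less 3.9 kcal/mol stands for the one at ωB97M-V/def2-TZVP, with a margin of 0.7 kcal/mol (how far the span above reaches from its median); the margin tells how well the one level can stand in for the other in this class, not how accurate either is. This step by the rule: -47.7 kcal/mol less 3.9 kcal/mol comes to -51.6 kcal/mol; at ωB97M-V/def2-TZVP the calculation gives -51.9 kcal/mol, a gap of 0.3 kcal/mol, inside the margin.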